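A: Start from the drawing: `C/[N:1]=[C:8](\c1ccc(-c2ccccc2F)cc1)[N:5]=[N+:9]=[N-:6]>>C[n:1]1[c:8](-c2ccc(-c3ccccc3F)cc2)[n:5][n:9][n:6]1`. The forecaster thought of N1 attacking N6 along a single ring-closing coordinate.

B: Walk me through the atoms first. What is bonded to what?

A: N1 carries the methyl group and is double-bonded to C8. C8 carries the fluorinated biphenyl group and also N5, and N9 stands between N5 and N6 in the azide chain. The product holds a five-membered ring of four nitrogens and one carbon. The one bond drawn as new is N1-N6.

B: What do we call the step?

A: The step drawn here, read from left to right, is an azide-tetrazole ring closure.

B: How did the forecaster reason toward the height of the barrier?

A: The forecaster expected the bending of the azide to cost energy. It reasoned that the growing ring would return some of that energy as it closed.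

B: And the transition state itself?

A: The forecaster argued that a strongly favourable closure should pull the transition state toward the early side. It reasoned that the demand of the bending should keep it from being very early. The forecaster concluded that the transition state would be central. The forecaster expected N1-N6 at that point to be long beside the product bond yet clearly inside a nonbonded contact.

B: Then to the calculation. On what footing do its energies stand?

A: Unless something else is named, an energy here is an electronic energy at ωB97M-V/def2-TZVP on geometries from B3LYP-D3(BJ)/def2-SVP in the gas phase, and a barrier is counted from the minimum at the reactant end of the path.

B: Does anything interrupt the way between the two ends?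

A: The path runs in one stage.

B: How high is the climb?

A: The calculation gives a 13.7 kcal/mol barrier in electronic energy above the minimum at the reactant end of the path at ωB97M-V/def2-TZVP//B3LYP-D3(BJ)/def2-SVP in the gas phase. The blind forecast of 17.0 kcal/mol for the barrier in electronic energy above the minimum at the reactant end of the path at ωB97M-V/def2-TZVP//B3LYP-D3(BJ)/def2-SVP in the gas phase came out 3.3 kcal/mol too high.

B: And the energy of the whole step?

A: The calculation puts it at a -23.7 kcal/mol reaction energy in electronic energy between the minima at the two ends of the path at ωB97M-V/def2-TZVP//B3LYP-D3(BJ)/def2-SVP in the gas phase.

B: Now the new bond. Where does it stand along the way?

A: The closed ring has N1-N6 at 1.35 Å at the product end of the path; the saddle point has N1-N6 at 2.20 Å at the transition state. The forecast of 2.00 Å for N1-N6 came out 0.20 Å too short.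

B: What about the electrons on the two atoms that join?

A: Bond orders are Wiberg bond orders in the IAO basis and charges are IAO charges, at B3LYP-D3(BJ)/def2-SVP. For the attacking atom, the optimised structures show a charge of -0.32 e on N1 at the reactant end of the path and a charge of -0.25 e on N1 at the transition state. For its partner they show a charge of -0.13 e on N6 at the reactant end of the path and a charge of -0.08 e on N6 at the transition state.

B: How far have the bonds come at the saddle point?

A: Between the two joining atoms stands an N1-N6 bond order of 0.32. N1-N6 stands at 23% of its change in bond order. The remaining bonds of the chain carry an N1-C8 bond order of 1.74, a C8-N5 bond order of 1.08 and an N9-N6 bond order of 2.21.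

B: So what is the character of this saddle point?

A: The blind forecast that the transition state would be central does not hold: this is an early transition state.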